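Notes to self: one saddle point, several barriers. The step as drawn is `C[CH2:5][OH:9].CC(C)(F)[CH:4]=[O:1]>>C[CH:5]=[O:9].CC(C)(F)[CH2:4][OH:1]`. On the left, C5 carries a methyl group, the oxygen O9 and the hydrogen H5, and O9 holds H9. In the other molecule C4 is the aldehyde carbon, double-bonded to O1, and its neighbour is a carbon with one fluorine and two methyl groups. The step drawn here, read from left to right, is an uncatalysed transfer of two hydrogens from an alcohol to a carbonyl group. Reading the labels: H5-C5 and O9-H9 break, while H5-C4 and H9-O1 form. C5-O9 rises to a double bond, and C4-O1 drops to a single bond.

How high is the barrier of this step? And which number deserves that name, once the kind of energy and the zero of the count are open? Unless the sentence names something else, read every energy as electronic energy at ωB97M-V/def2-TZVP on geometries from B3LYP-D3(BJ)/def2-SVP in the gas phase and every barrier as measured from the separated molecules. The reference value for these notes is a barrier of 25.1 kcal/mol at ωB97M-V/def2-TZVP//B3LYP-D3(BJ)/def2-SVP in the gas phase, in electronic energy, above the separated molecules.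

Now the kinds of energy, one at a time. The next kind brings a barrier of 22.8 kcal/mol at ωB97M-V/def2-TZVP//B3LYP-D3(BJ)/def2-SVP in the gas phase, in electronic energy with zero-point energy, above the separated molecules. The enthalpy of activation is the difference in enthalpy between the transition state and its starting point, the heat taken up in reaching the saddle point at constant pressure. For this step the figure comes to a barrier of 21.9 kcal/mol at ωB97M-V/def2-TZVP//B3LYP-D3(BJ)/def2-SVP in the gas phase, in enthalpy, above the separated molecules. Free energy comes next, and the harmonic treatment gives a barrier of 35.4 kcal/mol at ωB97M-V/def2-TZVP//B3LYP-D3(BJ)/def2-SVP in the gas phase, in free energy (harmonic, 1 atm), above the separated molecules. Changing the treatment of the low modes leads to a barrier of 35.7 kcal/mol at ωB97M-V/def2-TZVP//B3LYP-D3(BJ)/def2-SVP in the gas phase, in free energy (low modes after Grimme, 1 atm), above the separated molecules. The standard state is the last switch, and with harmonic modes the step then has a barrier of 33.5 kcal/mol at ωB97M-V/def2-TZVP//B3LYP-D3(BJ)/def2-SVP in the gas phase, in free energy (harmonic, 1 M), above the separated molecules. The low-mode treatment at that standard state comes with a barrier of 33.8 kcal/mol at ωB97M-V/def2-TZVP//B3LYP-D3(BJ)/def2-SVP in the gas phase, in free energy (low modes after Grimme, 1 M), above the separated molecules.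

From where is the barrier counted? Everything so far starts from the separated molecules. The two partners also form a complex, the minimum at the reactant end of the path, and the calculation finds a barrier of 30.1 kcal/mol at ωB97M-V/def2-TZVP//B3LYP-D3(BJ)/def2-SVP in the gas phase, in electronic energy, above the complex of the two partners. The same starting point serves for free energy, with a barrier of 27.8 kcal/mol at ωB97M-V/def2-TZVP//B3LYP-D3(BJ)/def2-SVP in the gas phase, in free energy (harmonic, 1 M), above the complex of the two partners.

How far apart do the two zeros lie at the geometry level? Counted from the complex of the two partners the barrier in electronic energy at B3LYP-D3(BJ)/def2-SVP in the gas phase is 9.5 kcal/mol higher than counted from the separated molecules. The depth of the complex is no sharp number here: in a double-zeta basis close partners borrow each other's basis functions, and that lowers both the complex and the transition state by a few kcal/mol against the separated molecules.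

Where does the step lead? The path ends with a -5.4 kcal/mol reaction energy at B3LYP-D3(BJ)/def2-SVP in the gas phase, in electronic energy, between the minima at the two ends of the path. The step has a -5.6 kcal/mol reaction energy at ωB97M-V/def2-TZVP//B3LYP-D3(BJ)/def2-SVP in the gas phase, in electronic energy, between the minima at the two ends of the path.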